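Student: When someone quotes the barrier of this cycloaddition, which number do they mean?

Let us begin with the molecules as drawn. The five-membered ring `Cl[c:2]1o[cH:7][cH:6][cH:1]1` has an oxygen between C2 and C7; C2 carries a chlorine, and C7 carries a hydrogen. The alkene `C/[CH:9]=[CH:3]\C#N` has a cyano group on C3 and a methyl group on C9, on the same side of the double bond. C2-C3 forms and C7-C9 forms, giving `C[C@H:9]1[C@H:7]2O[C@:2](Cl)([CH:1]=[CH:6]2)[C@H:3]1C#N`, in which the oxygen bridges C2 and C7. C1-C6 rises to a double bond, while C1-C2, C6-C7 and C3-C9 drop to single bonds. At the exo transition state the reacting atoms make a ring of six atoms.

The forecaster reasoned that the furan would give up its ring stabilisation on the way to the saddle point, and that this should make the climb costlier than for an open-chain diene. It reasoned that the cyano group would help the two partners interact, while the methyl group beside it was expected to get in the way. The forecaster thought the chlorine on C2 would add resistance at the carbon that becomes quaternary, and that its inductive pull should weaken the furan as a donor. For the reaction energy, the forecaster argued that turning two pi bonds into two sigma bonds should release energy, but that the lost ring stabilisation and the bridged skeleton would take back a good part.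

Before any energy, the convention: the level is ωB97M-V/def2-TZVP//B3LYP-D3(BJ)/def2-SVP in the gas phase and the energies are given in electronic energy, unless something else is named; a barrier is counted from the separated molecules. For the saddle point the calculation finds a 22.5 kcal/mol barrier in electronic energy above the separated molecules at ωB97M-V/def2-TZVP//B3LYP-D3(BJ)/def2-SVP in the gas phase. The blind forecast of 23.0 kcal/mol for the barrier in electronic energy above the separated molecules at ωB97M-V/def2-TZVP//B3LYP-D3(BJ)/def2-SVP in the gas phase lies 0.5 kcal/mol over the calculated value and counts as a hit. On the product side, the blind forecast of -11.0 kcal/mol for the reaction energy in electronic energy between the separate, relaxed molecules of the two sides at ωB97M-V/def2-TZVP//B3LYP-D3(BJ)/def2-SVP in the gas phase lies 1.7 kcal/mol over the calculated value and counts as a hit.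

Now walk through the kinds of energy. With the vibrational ground level included, going from electronic energy to electronic energy with zero-point energy at B3LYP-D3(BJ)/def2-SVP in the gas phase raises the barrier, counted from the separated molecules, by 1.2 kcal/mol. Next, going from electronic energy to enthalpy at B3LYP-D3(BJ)/def2-SVP in the gas phase moves the barrier, counted from the separated molecules, by 0.6 kcal/mol, which counts as about the same. The same saddle point then appears as a 37.1 kcal/mol barrier in free energy (harmonic, 1 atm) above the separated molecules at ωB97M-V/def2-TZVP//B3LYP-D3(BJ)/def2-SVP in the gas phase. The treatment of low modes after Grimme places each vibration's entropy between that of a harmonic oscillator and that of a free rotor, nearer the rotor the softer the vibration, while zero-point energy and enthalpy stay harmonic. Handled that way, the quotation becomes a 37.5 kcal/mol barrier in free energy (low modes after Grimme, 1 atm) above the separated molecules at ωB97M-V/def2-TZVP//B3LYP-D3(BJ)/def2-SVP in the gas phase. Changing the standard state as well leaves a 35.6 kcal/mol barrier in free energy (low modes after Grimme, 1 M) above the separated molecules at ωB97M-V/def2-TZVP//B3LYP-D3(BJ)/def2-SVP in the gas phase.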